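Here is the step, and you read it from left to right: `C[C@H:3]1[CH:4]=[C:2](c2ccco2)[CH2:7][N:9]=[N:8]1>>C/[CH:3]=[CH:4]/[C:2](c1ccco1)=[CH2:7].[N:9]#[N:8]`. As drawn, from left to right, this step is a retro-Diels-Alder loss of dinitrogen from a 3,6-dihydropyridazine to a diene.

What sits on the reacting atoms? C3 carries a methyl group and one hydrogen, and it is a stereocentre as drawn. C7 is a methylene carbon bonded to N9. Next to these two carbons stands the double bond C4-C2: C4 bears one hydrogen, and C2 bears a furan ring, joined through the furan carbon next to the oxygen. N8 and N9 carry no substituents. The ring as drawn has six members.

Which bonds change? C3-N8 breaks and C7-N9 breaks. The two nitrogens leave as one molecule, in which N9-N8 rises to a triple bond. And the diene? There C3-C4 rises to a double bond, drawn trans, C4-C2 drops to a single bond, and C2-C7 rises to a double bond, with C7 as a methylene end on the carbon that bears the furan ring.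

A solvent model enters by single points alone, on the geometries optimised in the gas phase; the zero of every barrier is the reactant at its lowest located minimum; one level serves throughout, B3LYP-D3(BJ)/def2-SVP, and the energies are electronic. For this step a barrier of 9.9 kcal/mol in the gas phase stands beside one of 11.7 kcal/mol in a conductor-like polarizable continuum model of acetonitrile, and the shift is +1.8 kcal/mol. Among the steps counted for the class, 345 in all, a median shift of +1.9 kcal/mol is found, and a span of +0.8 kcal/mol to +2.3 kcal/mol for eight of ten; this step is one of the counted; it lies within that span. With a further step of the class in view, add 1.9 kcal/mol to its barrier in the gas phase to estimate the one in the conductor-like model of acetonitrile; that estimate has a margin of 1.1 kcal/mol, the span's greatest distance from the median; the margin is on the shift alone, not on how true the continuum model is; at 1.1 kcal/mol the margin is over half of the median's 1.9 kcal/mol: the rule says which way the barrier shifts rather than how far. On the present step 9.9 kcal/mol plus 1.9 kcal/mol comes out at 11.8 kcal/mol; the barrier computed in the conductor-like model of acetonitrile is 11.7 kcal/mol; the gap, 0.1 kcal/mol, lies inside the margin; with nothing added the gap would be 1.8 kcal/mol.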